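The bonds to be made in `FC(F)(F)[C:7]([CH:9]=[CH2:8])=[CH2:5].C/[CH:2]=[CH:1]/[N+](=O)[O-]>>C[C@H:2]1[CH2:8][CH:9]=[C:7](C(F)(F)F)[CH2:5][C@@H:1]1[N+](=O)[O-]` are C8-C2 and C5-C1. As drawn, from left to right, this step is a Diels-Alder reaction. The diene holds its two double bonds as C7-C5 and C8-C9, joined through the single bond C9-C7. Its two outer carbons, C5 and C8, are methylene ends. Of its inner carbons, C7 bears the trifluoromethyl group and no hydrogen, while C9 bears one hydrogen. The other molecule is an alkene with the single double bond C2-C1. C1 bears the nitro group and one hydrogen, C2 bears the methyl group and one hydrogen, and the two groups stand trans across that double bond as drawn. The labels fix which ends meet. C8, the methylene end attached to C9, bonds to the methyl-bearing C2. C5, the methylene end attached to the trifluoromethyl-bearing C7, bonds to the nitro-bearing C1. No bond breaks outright in this step: C7-C5, C8-C9 and C2-C1 each drop to a single bond, and C9-C7 rises to a double bond. At the saddle point the reacting atoms form a ring of six atoms, and the shape of the transition state is exo. The product is a cyclohexene whose new ring holds the one double bond C9-C7, with the trifluoromethyl group on C7. C1 and C2 are now neighbouring stereocentres, bearing the nitro group and the methyl group. The geometries come from B3LYP-D3(BJ)/def2-SVP; the barriers, electronic energies in the gas phase, count from the separated molecules. From M06-2X/def2-TZVP to ωB97M-V/def2-TZVP this step's barrier goes from 15.0 kcal/mol to 15.8 kcal/mol: by +0.8 kcal/mol. Of its class 3,831 steps are computed alike: for them that move has a median of +0.7 kcal/mol, and eight of ten lie between -0.2 kcal/mol and +1.2 kcal/mol: this step lies inside that span. Add the class's median to a barrier at M06-2X/def2-TZVP: in eight of ten or more of these steps the sum lay within 0.9 kcal/mol of the barrier at ωB97M-V/def2-TZVP; on a next step of the class allow for as much. For this step the sum is 15.7 kcal/mol and the barrier at ωB97M-V/def2-TZVP 15.8 kcal/mol: 0.1 kcal/mol apart, within the allowance.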